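`COC(=O)c1ccc([C:4]#[N+:8][CH-:1][C:3](OC)=[O:7])cc1>>COC(=O)c1ccc(-[c:4]2[o:7][c:3](OC)[cH:1][n:8]2)cc1`

`CO[C:3](=[O:7])[CH-:1][N+:8]#[C:4]c1ccc(F)cc1>>CO[c:3]1[o:7][c:4](-c2ccc(F)cc2)[n:8][cH:1]1`

As drawn, from left to right, either reaction is a ring closure of a C-acyl nitrile ylide to an oxazole.

Both reactions start from one chain of reacting atoms. The ester carbon C3 carries the carbonyl oxygen O7 and a methoxy group, and it is joined to C1. C1 holds one hydrogen and the formal negative charge. C1 is bonded to N8, which holds the formal positive charge, and N8 is triple-bonded to C4, which carries a benzene ring. One bond forms in each reaction: C4-O7, and this closes the ring. No bond breaks. The rest is bookkeeping in the drawing: C3-O7 drops to a single bond, C1-C3 rises to a double bond, and C4-N8 drops to a double bond. The formal charges on C1 and N8 are gone in the drawn product.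

The one change is the group on the benzene ring, at the corner opposite the ring carbon bonded to C4. The 4-(methoxycarbonyl)phenyl member has a methyl ester there, and the 4-fluorophenyl member has a fluorine atom. This group stands on no reacting atom and next to none: C4 gains a bond, and the group sits further off, across the benzene ring.

Each product holds a five-membered ring of three carbons, one nitrogen and one oxygen. This oxazole has the methoxy group on C3, a hydrogen on C1 and the substituted benzene ring on C4.

A barrier means, for both members, the height above the reactant at its lowest located minimum; no structure is optimised anew for the other kind of energy: geometries and harmonic frequencies are those of B3LYP-D3(BJ)/def2-SVP; the level B3LYP-D3(BJ)/def2-SVP and the gas phase apply to every barrier here; gaps of 1.0 kcal/mol or less are left uncalled; a free energy here means 298.15 K and an ideal gas at 1 atm for every molecule. In electronic energy one finds a barrier of 6.0 kcal/mol for the 4-(methoxycarbonyl)phenyl member and of 7.1 kcal/mol for the 4-fluorophenyl member: the 4-(methoxycarbonyl)phenyl member has the lower barrier, by 1.1 kcal/mol. In free energy, the 4-(methoxycarbonyl)phenyl member has a barrier of 7.6 kcal/mol and the 4-fluorophenyl member one of 7.9 kcal/mol: 0.3 kcal/mol apart, and so too close to call. From electronic energy to free energy the 4-(methoxycarbonyl)phenyl member's barrier moves by +1.6 kcal/mol and the 4-fluorophenyl member's by +0.8 kcal/mol; the 4-fluorophenyl member's barrier less the 4-(methoxycarbonyl)phenyl member's makes a gap of +1.1 kcal/mol before the change and of +0.3 kcal/mol after, a move of 0.8 kcal/mol. For the 39 pairs counted in this class, which 40 reactions make up, 0.8 kcal/mol is the median size of a barrier's move and 0.4 kcal/mol that of a gap's; eight of ten gaps move by 0.9 kcal/mol or less; counted over the 22 pairs whose gap is called in electronic energy: the same order in free energy in 16, the other order in none, too close to call in 6; this pair is one of those counted. Turning to a further pair of the class, what the gap is in electronic energy serves as the estimate in free energy, and eight of ten stay within 0.9 kcal/mol of that; a single barrier is another matter: its median move, 0.8 kcal/mol, is at least twice the gap's, 0.4 kcal/mol; the 0.9 kcal/mol comes from the spread of the gaps' moves and says nothing of the error of the harmonic treatment. With 0.8 kcal/mol, the move of this pair's gap lies within the allowance of 0.9 kcal/mol; the order of the two is called in electronic energy and too close to call in free energy.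

How often such an estimate holds was counted on some computed cases of the class; for further cases it may hold less often.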